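Let me look at what is drawn. `C[N:4]=[N+:8]=[N-:6]` is methyl azide: a methyl group sits on N4, N8 stands in the middle of the chain, and N6 is the terminal nitrogen with no substituent. `C[C:3]#[C:1]c1ccc(F)cc1` is an internal alkyne. C1 carries the para-fluorophenyl ring and C3 carries a methyl group. Neither alkyne carbon has a hydrogen.

The two ends of the azide must meet the two ends of the triple bond, so a five-membered ring closes. I can pair them in two ways. Path 2 is `C[N:4]=[N+:8]=[N-:6].C[C:3]#[C:1]c1ccc(F)cc1>>C[n:4]1[n:8][n:6][c:3](C)[c:1]1-c1ccc(F)cc1`: N4-C1 forms and N6-C3 forms. That puts the N4 methyl group right beside the aryl ring in the product. Path 1 is `C[N:4]=[N+:8]=[N-:6].C[C:3]#[C:1]c1ccc(F)cc1>>C[n:4]1[n:8][n:6][c:1](-c2ccc(F)cc2)[c:3]1C`: N4-C3 forms and N6-C1 forms. Here the N4 methyl group ends up beside the C3 methyl group, and the aryl ring ends up beside N6.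

What should the groups on C1 and C3 do at this fork? The forecaster reasoned that the aryl ring would push the larger orbital coefficient onto C3 and favour N6 reaching C3, as on path 2. It reasoned that the methyl group on C3 would dilute that preference. The forecaster argued that path 2 would bring the N4 methyl group against the aryl ring and twist the ring partly out of conjugation. The forecaster argued that path 1 would let the ring keep its conjugation beside N6. The forecaster judged that this conjugation argument would weigh slightly above the orbital one. The forecaster expected that path 1 would have the lower barrier by a small margin.

Unless the sentence names something else, read every energy as electronic energy at ωB97M-V/def2-TZVP on geometries from B3LYP-D3(BJ)/def2-SVP in the gas phase and every barrier as measured from the separated molecules. The blind forecast that path 1 would have the lower barrier does not hold: the barrier in electronic energy above the separated molecules at ωB97M-V/def2-TZVP//B3LYP-D3(BJ)/def2-SVP in the gas phase on path 1, 21.9 kcal/mol, is higher than that on path 2, 20.5 kcal/mol. On the size of the gap, the blind forecast of 1.2 kcal/mol for the gap by which path 1 would lie below the other, both barriers taken in electronic energy above the separated molecules at ωB97M-V/def2-TZVP//B3LYP-D3(BJ)/def2-SVP in the gas phase, came out 2.6 kcal/mol too large.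

I commit to these two barriers and state the outcome. Path 2 is favoured over path 1, of the paths computed: the barrier in electronic energy above the separated molecules at ωB97M-V/def2-TZVP//B3LYP-D3(BJ)/def2-SVP in the gas phase of path 2 lies 1.4 kcal/mol below that of path 1.

Next I take the two products. The calculation shows a reaction energy on path 2 of -73.1 kcal/mol in electronic energy between the separate, relaxed molecules of the two sides at ωB97M-V/def2-TZVP//B3LYP-D3(BJ)/def2-SVP in the gas phase. Beside it stands a reaction energy on path 1 of -74.1 kcal/mol in electronic energy between the separate, relaxed molecules of the two sides at ωB97M-V/def2-TZVP//B3LYP-D3(BJ)/def2-SVP in the gas phase.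

Now I go back to the two saddle points. In each of them the reacting atoms form a ring of five atoms. The charges are IAO charges and the bond orders are of Wiberg's kind, in the IAO basis, at B3LYP-D3(BJ)/def2-SVP. I take path 2 now. N4-C1 has covered 20% of the way to its product bond order at the transition state of path 2, and N6-C3 has covered 23% of the way to its product bond order. At the transition state of path 2, N6-C3 and N4-C1 are about equally far along.

I turn to path 1. N4-C3 has covered 21% of the way to its product bond order at the transition state of path 1, and N6-C1 has covered 21% of the way to its product bond order. At the transition state of path 1, N6-C1 and N4-C3 are about equally far along. I set the two side by side on position along the path: the transition state is early in both paths.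

What about the charges on the azide ends? The two paths are about the same in the charge on N4 and the charge on N6, all at the transition state.

The alkyne carbons are what I read next. I find C1 with a charge of -0.05 e at the transition state of path 2 and C3 with a charge of -0.03 e. For the other pairing, I find C3 with a charge of 0.00 e at the transition state of path 1 and C1 with a charge of -0.08 e.

One more pair of barriers remains for me to read. The barrier in electronic energy above the separated molecules at B3LYP-D3(BJ)/def2-SVP in the gas phase on path 1, 16.4 kcal/mol, is higher than that on path 2, 15.0 kcal/mol.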